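What does this pyrone do with cyclopropylacetylene, and how much does its barrier depend on the kind of calculation?

Let us take it from the drawing: `O=c1o[cH:6][c:1](C(F)(F)F)[cH:4][cH:7]1.C1CC1[C:3]#[CH:8]>>O=C1O[C@@H:6]2[C:1](C(F)(F)F)=[CH:4][C@H:7]1[CH:8]=[C:3]2C1CC1`. As drawn, from left to right, this step is a Diels-Alder reaction of a 2-pyrone with an alkyne.

Look at the groups on and beside the reacting atoms. The six-membered ring of the pyrone holds the ring oxygen, the carbonyl carbon and four further carbons, in the order C6, C1, C4, C7. C6 carries a hydrogen and is bonded to the ring oxygen. C7 also carries a hydrogen and is bonded to the carbonyl carbon. These two atoms are the ends of the diene, which runs from C6 through C1 and C4 to C7. The trifluoromethyl group stands on C1, right beside C6, and C4 bears a hydrogen. The two ends of the alkyne differ as well: C3 bears the cyclopropyl group, and C8 bears a hydrogen.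

The drawing pairs the ends in one way: C7-C8 forms and C6-C3 forms. The carbon with the cyclopropyl group is therefore joined to C6, the neighbour of the carbon with the trifluoromethyl group. Within the diene, C1-C6 drops to a single bond, C7-C4 drops to a single bond, and C4-C1 rises to a double bond. C8-C3, a triple bond in the alkyne, is a double bond in the product.

The product `O=C1O[C@H:6]2[C:3](C3CC3)=[CH:8][C@@H:7]1[CH:4]=[C:1]2C(F)(F)F` is a bicyclic lactone. C6 and C7 are its bridgeheads, each bearing a hydrogen, and three two-atom bridges link them: the lactone unit, C1-C4 and C3-C8.

Gas phase, electronic energies, barriers from the separated molecules; the geometries come from B3LYP-D3(BJ)/def2-SVP. 17.6 kcal/mol at B3LYP-D3(BJ)/def2-SVP, 21.6 kcal/mol at B3LYP-D3(BJ)/def2-TZVP: this step's barrier moves by +4.0 kcal/mol between the two. The class's own record, 163 steps computed alike: a median move of +3.7 kcal/mol, eight of ten from +2.9 kcal/mol to +4.6 kcal/mol: this step lies inside that span. For a next step of this class computed alike: add the class's median to the barrier at B3LYP-D3(BJ)/def2-SVP and allow for 0.9 kcal/mol: in eight of ten or more of these steps the sum lay that near the barrier at B3LYP-D3(BJ)/def2-TZVP. For this step the sum is 21.3 kcal/mol and the barrier at B3LYP-D3(BJ)/def2-TZVP 21.6 kcal/mol: 0.3 kcal/mol apart, within the allowance; with nothing added the two barriers lie 4.0 kcal/mol apart; this step is one of the 163 steps counted.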